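Read as drawn, `C[C:1](=[O:10])[C:3](C(F)F)=[C:7]=[O:2].CO[C:5]#[CH:6]>>CO[c:5]1[o:10][c:1](C)[c:3](C(F)F)[c:7](=[O:2])[cH:6]1` has a methyl group on C1 and a difluoromethyl group on C3 of the one reactant, and a methoxy group on C5 of the other. As drawn, from left to right, this step is a [4+2] cycloaddition of an alpha-oxoketene with an alkyne to a 4H-pyran-4-one. In the alpha-oxoketene `C[C:1](=[O:10])[C:3](C(F)F)=[C:7]=[O:2]`, C3 is bonded to C1, which bears O10 as a carbonyl oxygen, and by a double bond to C7, the ketene carbon, which bears O2. C3 carries no hydrogen: its three substituents are C1, C7 and the difluoromethyl group. The chain O10, C1, C3, C7 is the four-atom unit of the cycloaddition. The alkyne `CO[C:5]#[CH:6]` is terminal: C5 bears the methoxy group through its oxygen, and C6 bears one hydrogen. These two carbons are the two-atom unit.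

Two bonds form. O10-C5 joins the carbonyl oxygen to the alkyne carbon with the methoxy group, and C7-C6 joins the ketene carbon to the alkyne carbon with the hydrogen. Within the four-atom chain, O10-C1 drops to a single bond, C1-C3 rises to a double bond and C3-C7 drops to a single bond. C5-C6, the triple bond of the alkyne, drops to a double bond. The product `CO[c:5]1[o:10][c:1](C)[c:3](C(F)F)[c:7](=[O:2])[cH:6]1` has a new six-membered ring of one oxygen and five carbons: O10 now links C1 and C5 as the ring oxygen, and C7, bonded to C3 and C6, bears O2 as a ring carbonyl oxygen.

Electronic energies in the gas phase, barriers from the separated molecules; both levels on geometries from B3LYP-D3(BJ)/def2-SVP. This step's barrier reads 9.1 kcal/mol at M06-2X/def2-TZVP and 8.5 kcal/mol at ωB97M-V/def2-TZVP, a move by -0.6 kcal/mol. For that change the class's median is -1.0 kcal/mol over 127 steps computed alike; eight of ten lie between -1.6 kcal/mol and -0.3 kcal/mol; this step lies inside that span. The barrier at M06-2X/def2-TZVP with the class's median added came within 0.7 kcal/mol of the barrier at ωB97M-V/def2-TZVP in eight of ten or more of these steps: allow for as much on a next step of the class. This step's own sum, 8.1 kcal/mol, misses its barrier at ωB97M-V/def2-TZVP by 0.4 kcal/mol: within the allowance; without the median added the miss is 0.6 kcal/mol; this step is itself among the 127 steps counted.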